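`COC(=O)[N:8]=[N+:3]=[N-:5].COC(=O)CC[C:6]#[CH:1]`

On the azide, N8 carries a methoxycarbonyl group, and N3 stands between N8 and the terminal nitrogen N5. On the alkyne, C1 bears a hydrogen, whereas C6 bears a chain of two methylene units that ends in a methyl ester group. The reaction as drawn is `COC(=O)[N:8]=[N+:3]=[N-:5].COC(=O)CC[C:6]#[CH:1]>>COC(=O)CC[c:6]1[n:8](C(=O)OC)[n:3][n:5][cH:1]1`. The step drawn here, read from left to right, is a 1,3-dipolar cycloaddition of an azide to an alkyne. Two bonds form, N8-C6 and N5-C1. The product holds a ring of five atoms, with the methoxycarbonyl group on a ring nitrogen and the chain on the neighbouring ring carbon.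

How high does the saddle point between these two ends stand, and how many numbers can the word barrier stand for with one and the same saddle point? What becomes of that height as the kind of energy, the level and the medium are varied?

For the whole discussion, unless the sentence names something else, read every energy as electronic energy at ωB97M-V/def2-TZVP on geometries from B3LYP-D3(BJ)/def2-SVP in the gas phase and every barrier as measured from the separated molecules. On this footing the step has a barrier of 20.4 kcal/mol at ωB97M-V/def2-TZVP//B3LYP-D3(BJ)/def2-SVP in the gas phase, in electronic energy, above the separated molecules. Next in line stands a barrier of 21.6 kcal/mol at ωB97M-V/def2-TZVP//B3LYP-D3(BJ)/def2-SVP in the gas phase, in electronic energy with zero-point energy, above the separated molecules. Going from electronic energy to electronic energy with zero-point energy at B3LYP-D3(BJ)/def2-SVP in the gas phase raises the barrier, counted from the separated molecules, by 1.2 kcal/mol. The following entry is a barrier of 21.0 kcal/mol at ωB97M-V/def2-TZVP//B3LYP-D3(BJ)/def2-SVP in the gas phase, in enthalpy, above the separated molecules. Going from electronic energy to enthalpy at B3LYP-D3(BJ)/def2-SVP in the gas phase moves the barrier, counted from the separated molecules, by 0.6 kcal/mol: the two values count as about the same.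

The free energy of activation is the difference in Gibbs free energy between the saddle point and the separated reactants, at a stated temperature and standard state. For this quantity the calculation arrives at a barrier of 35.3 kcal/mol at ωB97M-V/def2-TZVP//B3LYP-D3(BJ)/def2-SVP in the gas phase, in free energy (harmonic, 1 atm), above the separated molecules. Going from electronic energy to free energy (harmonic, 1 atm) at B3LYP-D3(BJ)/def2-SVP in the gas phase raises the barrier, counted from the separated molecules, by 14.9 kcal/mol. The treatment of the low modes is another choice, which gives a barrier of 36.0 kcal/mol at ωB97M-V/def2-TZVP//B3LYP-D3(BJ)/def2-SVP in the gas phase, in free energy (low modes after Grimme, 1 atm), above the separated molecules. The remaining choice, the standard state, gives a barrier of 33.4 kcal/mol at ωB97M-V/def2-TZVP//B3LYP-D3(BJ)/def2-SVP in the gas phase, in free energy (harmonic, 1 M), above the separated molecules and a barrier of 34.1 kcal/mol at ωB97M-V/def2-TZVP//B3LYP-D3(BJ)/def2-SVP in the gas phase, in free energy (low modes after Grimme, 1 M), above the separated molecules.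

The structures can stay as they are while the level changes. Keeping the structures of the saddle point and of the minima on both sides as B3LYP-D3(BJ)/def2-SVP gave them, the barrier in electronic energy above the separated molecules in the gas phase is 11.9 kcal/mol at B3LYP-D3(BJ)/def2-SVP, 17.7 kcal/mol at B3LYP-D3(BJ)/def2-TZVP, 17.4 kcal/mol at M06-2X/6-31G(d), 23.0 kcal/mol at ωB97X-D/def2-TZVP and 20.4 kcal/mol at ωB97M-V/def2-TZVP. Read as differences, with B3LYP-D3(BJ)/def2-SVP as the reference, B3LYP-D3(BJ)/def2-TZVP//B3LYP-D3(BJ)/def2-SVP gives a barrier, counted from the separated molecules, that is 5.8 kcal/mol higher, in electronic energy in the gas phase. Likewise, with B3LYP-D3(BJ)/def2-SVP as the reference, M06-2X/6-31G(d)//B3LYP-D3(BJ)/def2-SVP gives a barrier, counted from the separated molecules, that is 5.5 kcal/mol higher, in electronic energy in the gas phase. In the same way, with B3LYP-D3(BJ)/def2-SVP as the reference, ωB97X-D/def2-TZVP//B3LYP-D3(BJ)/def2-SVP gives a barrier, counted from the separated molecules, that is 11.1 kcal/mol higher, in electronic energy in the gas phase.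

Solvent comes in at the end of the survey. Going from the gas phase to a conductor-like polarizable continuum model of acetonitrile at B3LYP-D3(BJ)/def2-SVP, in electronic energy, raises the barrier, counted from the separated molecules, by 2.8 kcal/mol, and going from the gas phase to the SMD (solvation model based on density) continuum model of acetonitrile at B3LYP-D3(BJ)/def2-SVP, in electronic energy, raises the barrier, counted from the separated molecules, by 1.7 kcal/mol. For the second solvent, going from the gas phase to a conductor-like polarizable continuum model of toluene at B3LYP-D3(BJ)/def2-SVP, in electronic energy, raises the barrier, counted from the separated molecules, by 1.7 kcal/mol, while going from the gas phase to the SMD (solvation model based on density) continuum model of toluene at B3LYP-D3(BJ)/def2-SVP, in electronic energy, moves the barrier, counted from the separated molecules, by 0.8 kcal/mol: the two values count as about the same.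

The path ends with a reaction energy of -61.6 kcal/mol at ωB97M-V/def2-TZVP//B3LYP-D3(BJ)/def2-SVP in the gas phase, in electronic energy, between the minima at the two ends of the path. The calculation also has a reaction energy of -59.9 kcal/mol at B3LYP-D3(BJ)/def2-SVP in the gas phase, in electronic energy, between the minima at the two ends of the path.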